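The bonds to be made and broken, named by their atom labels, can be read off the drawing: `CS/[CH:9]=[CH:7]/[C:1](C)=[CH2:6].C[C:2]#[C:5]C#N>>CS[C@@H:9]1[CH:7]=[C:1](C)[CH2:6][C:5](C#N)=[C:2]1C`. As drawn, from left to right, this step is a Diels-Alder reaction with an alkyne as the dienophile. C6-C5 and C9-C2 are the two new bonds on the product side, and each joins an end of the diene to an end of the alkyne. The diene is `[CH2:6]=[C:1](C)/[CH:7]=[CH:9]/SC`, a chain of four carbons in which C9 is joined to C7, C7 to C1 and C1 to C6, with double bonds at the two outer links. Its partner is `C[C:2]#[C:5]C#N`, whose triple bond joins C2 and C5. On the diene, C9 carries a methylthio group and one hydrogen, C1 carries a methyl group, and C6 is a methylene end. On the alkyne, C2 carries a methyl group and C5 a cyano group. The product is a single molecule, `CS[C@@H:9]1[CH:7]=[C:1](C)[CH2:6][C:5](C#N)=[C:2]1C`, a ring of six carbons closed by the two new bonds. No link between atoms is lost outright. C7-C9 drops to a single bond. C6-C1 drops to a single bond. C1-C7 rises to a double bond. C5-C2 drops to a double bond. C9 is a stereocentre in the product, drawn with one configuration.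
A reaction energy is the difference between the separate, relaxed molecules of the two sides; the geometries come from B3LYP-D3(BJ)/def2-SVP and stay the same at both levels; all energies are electronic energies in the gas phase. This step's reaction energy reads -65.1 kcal/mol at B3LYP-D3(BJ)/def2-SVP and -57.8 kcal/mol at B3LYP-D3(BJ)/def2-TZVP; that is a shift of +7.3 kcal/mol. Over 393 counted steps of this class, the shift has its median at +7.1 kcal/mol; +5.3 kcal/mol to +9.3 kcal/mol holds eight of ten; among those counted, this step lies inside that span. For a further step in this class, the estimate of the reaction energy at B3LYP-D3(BJ)/def2-TZVP is the value at B3LYP-D3(BJ)/def2-SVP plus 7.1 kcal/mol, give or take 2.2 kcal/mol (how far that span reaches from its median); such a margin covers the move from one level to the other and says nothing of the error left at the second. This step by the rule: -65.1 kcal/mol plus 7.1 kcal/mol comes to -58.0 kcal/mol; the value computed at B3LYP-D3(BJ)/def2-TZVP is -57.8 kcal/mol, a gap of 0.2 kcal/mol, inside the margin; if the 7.1 kcal/mol is left out, the gap comes to 7.3 kcal/mol.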